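`c1c(c(S(C)(=O)=O)ccc1)-c1[n:8]([CH3:1])[c:3](-[c:4]2[cH:7]ccc[c:2]2[Cl:6])[n:5]n1`

Start with the moving part: the C3-C4 bond, which joins a five-membered triazole ring to a benzene ring carrying a chlorine. The other triazole carbon holds a second benzene ring with a methylsulfonyl group on it, well away from the action.

`c1c(c(S(C)(=O)=O)ccc1)-c1[n:8]([CH3:1])[c:3](-[c:4]2[cH:7]ccc[c:2]2[Cl:6])[n:5]n1`

The step is a rotation around the bond that joins two aromatic rings, through the plane. Next to the axis, N5 is bare, N8 bears a methyl group, C7 bears a hydrogen and C2 bears a chlorine. Going through the plane brings N8 past C7 and N5 past C2. Coordinates and energies stem from OrbMol v2, which is a neural network potential.

The forecaster looked at both sides of the bond and saw crowding on each. This passage was judged the better way through the plane, as it kept the chlorine away from the methyl group. Even so, the forecaster pictured the methyl group on N8 pressing against H7 on C7, and the chlorine on C2 sitting against the lone pair of N5, with electrostatic repulsion and some crowding short of a real clash. The forecaster reasoned that these penalties would not add in full, as the rings gained some conjugation in the plane and the exocyclic angles could splay. Adding up the contacts and setting those gains against the remaining strain gave a moderate barrier estimate. At the start, the rings were pictured as strongly twisted but short of perpendicular, with some conjugation surviving and the chlorine leaning toward the nitrogen side. The distant sulfonyl aryl group was given little role beyond minor polar adjustment.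

Now for what the calculation gave. The potential was fitted to ωB97M-V/def2-TZVPD. The path runs from the starting form, over the top, to the final form. Gas-phase electronic energy is meant, measured from the first minimum. This turn has a barrier of 9.7 kcal/mol. A single initial conformer stands behind the barrier. The guess for the barrier, 7.0 kcal/mol, turned out 2.7 kcal/mol too low. End minus start comes to 0.6 kcal/mol, and the two count as level.

On to the geometry. At the top of the barrier the twist about C3-C4 comes to 1°; it is about 60° in the starting form and about 65° in the final form. The guess for the twist at the start, 65°, lay about 5° too wide. At the top of the barrier the dihedral angle N8-C3-C4-C2 comes to 179°. C3-C4 is 1.47 Å in the starting form, 1.48 Å at the top of the barrier and 1.47 Å in the final form. At the top of the barrier the angle N5-C3-C4 comes to 124°; it is 125° in the starting form and 124° in the final form.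

Last, read the contacts edge by edge. On the edge where N8 faces C7, the closest contact at the top of the barrier is H1···H7 at 2.02 Å. On the edge where N5 faces C2, the closest contact at the top of the barrier is N5···Cl6 at 2.87 Å. The passage with N8 facing C2 was not computed.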